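In `COC(OC)/[N:7]=[C:2](\C)[N:1](C)[C:8](C)=O>>COC(OC)[N:7](/[C:2](C)=[N:1]/C)[C:8](C)=O`, the bond to be made is C8-N7 and the bond to be broken is C8-N1. The step drawn here, read from left to right, is a 1,3-shift of an acyl group between the two nitrogens of an amidine. The reactant, `COC(/[N:7]=[C:2](\C)[N:1](C)[C:8](C)=O)OC`, carries its amidine unit as the three-atom chain N7, C2, N1, with a double bond between C2 and N7 and a single bond between N1 and C2. C2 bears a methyl group as its third substituent and no hydrogen. N1 carries three carbon neighbours: C2, a methyl group and C8. C8 is the carbonyl carbon of an acetyl group: it bears a doubly bonded oxygen and a methyl group besides its bond to N1. N7 has two neighbours as drawn, C2 and the carbon of a dimethoxymethyl group, and that carbon holds two methoxy groups and one hydrogen. No hydrogen stands on either nitrogen. Neither species holds a ring as drawn, neither carries a formal charge, and the two are isomers. Four bonds change in the step: C8-N7 forms, C8-N1 breaks, N1-C2 rises to a double bond and C2-N7 drops to a single bond. C8 keeps its oxygen and its methyl group, and the methyl group on N1, the methyl group on C2 and the dimethoxymethyl group stay on the atoms that bear them. The product, `C/[N:1]=[C:2](\C)[N:7]([C:8](C)=O)C(OC)OC`, is new in two places: N7 has three single bonds, to C2, C8 and the dimethoxymethyl carbon, and N1 bears a methyl group and a double bond to C2. Counted from the reactant at its lowest located minimum: electronic energies, gas phase, geometries from B3LYP-D3(BJ)/def2-SVP throughout. This step's barrier is 31.2 kcal/mol at M06-2X/def2-TZVP and 29.3 kcal/mol at ωB97M-V/def2-TZVP: it moves by -1.9 kcal/mol. Its class, 30 steps computed alike, has a median of -1.8 kcal/mol for that change, with eight of ten from -2.0 kcal/mol to -1.3 kcal/mol: this step lies inside that span. The barrier at M06-2X/def2-TZVP with the class's median added came within 0.5 kcal/mol of the barrier at ωB97M-V/def2-TZVP in eight of ten or more of these steps: allow for as much on a next step of the class. Held against this step: the sum, 29.4 kcal/mol, lies 0.1 kcal/mol from the barrier at ωB97M-V/def2-TZVP, 29.3 kcal/mol: inside the allowance.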